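Which bonds have to be made and broken in `CCO[C:5](/[CH:8]=[N:3]/C)=[N+:2]=[N-:1]>>CCO[c:5]1[cH:8][n:3](C)[n:1][n:2]1`?

As drawn, from left to right, this step is a ring closure of an alpha-diazoimine to a 1,2,3-triazole.

N3-N1 is the one new bond on the product side, and no link between two atoms is lost.

What stands on each side? On the left is `CCO[C:5](/[CH:8]=[N:3]/C)=[N+:2]=[N-:1]`, an open chain with a diazo group, C5 bonded to N2 and N1 at its terminal end, and an imine double bond between C8 and N3. In this drawing N2 bears a formal positive charge and N1 a formal negative one. On the right is `CCOc1cn(C)nn1`, a five-membered ring of three nitrogens and two carbons with no formal charges.

What happens to the chain bonds between the reacting atoms? Drawn with alternating bonds in the ring, C8-C5 rises to a double bond. N3-C8 drops to a single bond, and so does C5-N2.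

What sits at the reacting atoms? N3 carries a methyl group, C5 an ethoxy group and C8 a hydrogen.

Everything here is at B3LYP-D3(BJ)/def2-SVP in the gas phase, the geometries and harmonic frequencies too; the class is one in which one molecule becomes another; a reaction energy here is the product side's energy less the reactant side's, taken between the reactant and the product, each at its lowest located minimum; each species counts as an ideal gas at 1 atm, 298.15 K. This step has an electronic reaction energy of -32.2 kcal/mol; in free energy it stands at -27.7 kcal/mol: a correction of +4.5 kcal/mol. The correction splits into +1.8 kcal/mol from zero-point energy and thermal enthalpy and +2.7 kcal/mol from the entropy term. Class aside, over 14,077 computed steps in which one molecule becomes another, none larger than 26 non-hydrogen atoms, the median correction is 0.0 kcal/mol, four in five from -1.7 kcal/mol to +2.8 kcal/mol; for a step whose class is not counted, that gives: the electronic reaction energy as it stands, margin 2.8 kcal/mol. +3.1 kcal/mol is the median correction of 92 counted steps of this one class; four in five of them lie from +2.3 kcal/mol to +3.7 kcal/mol; this step's own correction lies over that range. To estimate the reaction energy in free energy of a further step of this class, add 3.1 kcal/mol to its electronic reaction energy and allow 0.8 kcal/mol, that range's farthest reach from its median; the two margins come from how far the corrections scatter; the error of the level itself is in neither. On this step the coarser rule adds nothing: -32.2 kcal/mol against -27.7 kcal/mol computed, 4.5 kcal/mol apart, outside the coarser rule's margin of 2.8 kcal/mol. Worked with the class's median, -32.2 kcal/mol plus 3.1 kcal/mol comes to -29.1 kcal/mol, 1.4 kcal/mol from the computed -27.7 kcal/mol, outside the class's margin of 0.8 kcal/mol; on this step the class's rule is the closer of the two.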